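Question: what does the step `Fc1c(F)c(F)c(-c2cn[c:1]([N:9]=[N+:8]=[N-:5])[n:2]c2)c(F)c1F>>Fc1c(F)c(F)c(-c2cn[c:1]3[n:9][n:8][n:5][n:2]3c2)c(F)c1F` do at its reacting atoms, and how high is its barrier?

C1 is the pyrimidine carbon that stands between two ring nitrogens, and one of these is N2. C1 carries the azide group, attached through N9 and running on through N8 to the end atom N5. As drawn, N8 bears a formal positive charge and N5 a formal negative one. The other ring nitrogen beside C1 carries no label and belongs to no changing bond. The ring carbon across from C1 bears the pentafluorophenyl group, and the remaining two ring carbons carry hydrogen.

Reading across to the product, the open azide chain is gone: its end atom N5 is now bonded to N2. That new bond, N2-N5, closes a ring through C1, N9 and N8. N2 has two neighbours in the reactant, C1 and a ring carbon, and three in the product, the third being N5. N9 keeps both of its neighbours. C1-N9, a single bond as drawn in the azide, gains double-bond character in the new ring. N8-N5, drawn double in the azide, becomes a bond of that ring. No bond breaks and no atom enters or leaves, so reactant and product are isomers. The product has a five-membered ring of four nitrogens and one carbon, a tetrazole, fused to the six-membered pyrimidine ring. The formal charges of the azide are absent from the product as drawn.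

Energies are electronic, at B3LYP-D3(BJ)/def2-SVP; the barrier is counted from the minimum at the reactant end of the path; each number in a solvent rests on single points at the gas-phase geometries and is set against the gas phase; 0.5 kcal/mol or less counts as about the same. For this closure of N5 onto N2 the calculation finds a barrier of 25.2 kcal/mol in the gas phase. In the conductor-like model acetonitrile lowers the barrier by 2.0 kcal/mol and toluene lowers it by 1.0 kcal/mol. In SMD acetonitrile lowers the barrier by 2.9 kcal/mol and toluene lowers it by 1.6 kcal/mol. Between the conductor-like model and SMD the barrier differs most for acetonitrile: by 0.9 kcal/mol, SMD's being the lower. The pentafluorophenyl group stays on its ring carbon as drawn on both sides of the step. By charge is meant the IAO charge. The labelled atoms are C1, the pyrimidine carbon bearing the azide group, N2, the ring nitrogen beside it, and N9, N8 and N5, the three azide nitrogens, with N9 bonded to C1 and N5 at the end of the chain; at them N2-N5 forms, C1-N9 gains double-bond character and N8-N5 passes from the azide chain into the new ring. Signs aside, the labelled atoms bear 0.40 e less charge at the transition state than at the reactant end of the path. Take 100 steps computed alike whose labelled atoms bear over 0.10 e less charge, signs aside, at the transition state: acetonitrile in the conductor-like model lowers the barrier in 31 of them, leaves it about the same in 36 and raises it in 33; this step is among the 31 with the lower barrier; in SMD acetonitrile lowers this step's barrier.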